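`c1cc(OCc2ccc(cc2F)C#N)cc2c1cc(S([NH:6][C@@H:5]1[C@@H:4]([CH2:8][CH2:2][CH2:3][CH2:7]1)[C:1](=O)O)(=O)=O)cc2`

We begin at the whiteboard with the rings and their joints. A benzene ring carries a nitrile and a fluorine, and the fluorine sits beside a methylene. That methylene leads through an ether oxygen to a naphthalene. On its other ring, the naphthalene bears a sulfonyl group, whose nitrogen N6 connects the whole aromatic chain to a saturated cyclohexane ring. We draw the molecule: `c1cc(OCc2ccc(cc2F)C#N)cc2c1cc(S([NH:6][C@@H:5]1[C@@H:4]([CH2:8][CH2:2][CH2:3][CH2:7]1)[C:1](=O)O)(=O)=O)cc2`

The step is a cyclohexane ring leaving its chair. We trace the moving ring as C5-C7-C3-C2-C8-C4, and the C4-C5 bond closes it. Its two substituted carbons are neighbours: C5 holds N6, with the sulfonyl group and the naphthalene beyond it, and C4 holds C1, the carbon of a carboxylic acid. C7, C3, C2 and C8 are plain methylene carbons.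

The neural network potential OrbMol v2 provided the structures and energies. The wedges fix the configuration at C4 and C5, yet the drawing leaves the shape open. How do N6 and C1 stand on the ring at the start? Is that chair the better of the pair available to this ring? What shape does the ring reach at the end of the step, and how deep is its pucker along the way?

In the chair, N6 on C5 is equatorial and C1 on C4 is axial. Whether this chair is the lower of the two was not computed. The two minima are a chair and a twist-boat. The total pucker of the ring goes from 0.57 Å in the chair to 0.58 Å at the top of the barrier and to 0.78 Å in the twist-boat.

The potential approximates ωB97M-V in def2-TZVPD. Now we write the energies on the board. What does the top of the barrier cost, and where does the twist-boat sit against the chair?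

The measure is gas-phase electronic energy, from the first minimum, unless noted. The ring makes a climb of 10.3 kcal/mol in electronic energy to the saddle point and meets a free energy barrier of 10.3 kcal/mol at 298 K (low modes after Grimme). The path was followed from a single starting conformer. Counted from the start, the final form is 5.5 kcal/mol higher in electronic energy. The twist-boat then faces a barrier of 4.8 kcal/mol in electronic energy for the way back. The free energy of the step at 298 K comes to 5.5 kcal/mol. The step stops before the other chair, which was left out.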